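Question: how high is the barrier of the ring closure between `C=[N+](C)[N-]C(=O)OC` and `C=CC(N)=O`, and how does the figure depend on the level at which it is quoted?

Read the structures as drawn. In `COC(=O)[N-:3][N+:6](C)=[CH2:2]` the methylene carbon C2 is doubly bonded to the positively charged N6, which bears a methyl group. N6 is bonded to the negatively charged N3, and N3 carries a methoxycarbonyl group. In `NC(=O)[CH:5]=[CH2:1]` the terminal carbon C1 is doubly bonded to C5, and C5 carries the primary amide group. C2-C1 forms and N3-C5 forms, so a five-membered ring closes in `COC(=O)[N:3]1[C@@H:5](C(N)=O)[CH2:1][CH2:2][N:6]1C`. C2-N6 drops to a single bond, and C1-C5 drops to a single bond. The transition state treated is the endo one, with the amide carbonyl group s-cis to the C1-C5 double bond.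

The forecaster reasoned that the negative charge on the nitrogen would spread into the neighbouring ester carbonyl, and that this should make the dipole rather stable. It reasoned that the alkene would be electron-poor as well, so the orbital pairing should be a poor one. The forecaster expected an added cost from the closeness of amide and carbamate in the endo approach. For the reaction energy the forecaster argued that two sigma bonds gained for two pi bonds should pay, while it thought that the lost stabilisation of the dipole and the lost conjugation of the amide would count against the gain.

An energy needs its convention: barriers are counted from the separated molecules; unless something else is named they are given in electronic energy, in the gas phase, at ωB97M-V/def2-TZVP//B3LYP-D3(BJ)/def2-SVP. For the height of the saddle point, keeping the structures of the saddle point and of the minima on both sides as B3LYP-D3(BJ)/def2-SVP gave them, the barrier in electronic energy above the separated molecules in the gas phase is -7.3 kcal/mol at B3LYP-D3(BJ)/def2-SVP, -7.1 kcal/mol at B3LYP-D3(BJ)/6-31G(d), -0.8 kcal/mol at M06-2X/6-311+G(d,p), -3.6 kcal/mol at M06-2X/6-31G(d) and 0.6 kcal/mol at ωB97M-V/def2-TZVP. On that height, the blind forecast of 17.5 kcal/mol for the barrier in electronic energy above the separated molecules at ωB97M-V/def2-TZVP//B3LYP-D3(BJ)/def2-SVP in the gas phase came out 16.9 kcal/mol too high. The calculation finds a -57.5 kcal/mol reaction energy in electronic energy between the separate, relaxed molecules of the two sides at ωB97M-V/def2-TZVP//B3LYP-D3(BJ)/def2-SVP in the gas phase. The blind forecast of -31.0 kcal/mol for the reaction energy in electronic energy between the separate, relaxed molecules of the two sides at ωB97M-V/def2-TZVP//B3LYP-D3(BJ)/def2-SVP in the gas phase came out 26.5 kcal/mol too high.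

Next come the shifts against the level of the geometry. For the other basis set, in electronic energy in the gas phase, the change from B3LYP-D3(BJ)/def2-SVP to B3LYP-D3(BJ)/6-31G(d)//B3LYP-D3(BJ)/def2-SVP moves the barrier, counted from the separated molecules, by 0.2 kcal/mol, which counts as about the same. With the second functional, in electronic energy in the gas phase, the change from B3LYP-D3(BJ)/def2-SVP to M06-2X/6-31G(d)//B3LYP-D3(BJ)/def2-SVP raises the barrier, counted from the separated molecules, by 3.7 kcal/mol. Finally, in electronic energy in the gas phase, the change from B3LYP-D3(BJ)/def2-SVP to M06-2X/6-311+G(d,p)//B3LYP-D3(BJ)/def2-SVP raises the barrier, counted from the separated molecules, by 6.5 kcal/mol.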